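`c1cc(C(C)(C)C)nc(c1)C(N[C@H]1CC[N:8]([C@H:9]2[CH2:5][CH2:2][C@@H:4]([NH:7]C(C)(C)C)[CH2:6][C@H:1]2[NH:3]C(C)=O)C1=O)=O`

I start with the groups on the ring. C1 carries an acetamido group through N3. C4 carries a tert-butylamino group through N7. C9 carries a lactam ring through N8. That lactam bears an amide on the carbon beside its carbonyl, and the amide leads to a pyridine ring with a tert-butyl group. Here is the whole molecule.

`c1cc(C(C)(C)C)nc(c1)C(N[C@H]1CC[N:8]([C@H:9]2[CH2:5][CH2:2][C@@H:4]([NH:7]C(C)(C)C)[CH2:6][C@H:1]2[NH:3]C(C)=O)C1=O)=O`

I trace the moving part: C1-C6, C6-C4, C4-C2, C2-C5, C5-C9, and back to C1. The carbons C6, C2 and C5 are methylenes, bare of groups. No bond forms or breaks: this is a cyclohexane ring leaving its chair. I note that C6 alone separates C1 from C4, and that C1-C9 joins the carbons holding N3 and N8. A neural network potential named OrbMol v2 supplied coordinates and energies. Now I check each nitrogen against the ring. In the chair, N3 on C1 is axial, N7 on C4 is axial and N8 on C9 is equatorial. The path starts from this chair, which need not be the lower one. The two minima are a chair and a twist-boat.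

The forecaster saw N3 on C1 and N7 on C4 axial on one face, related across C6, and judged the chair crowded by the bulky tert-butylamino group beneath the acetamido group. The forecaster reckoned that the amide hydrogen on N3 could reach the lone pair of N7 in a hydrogen bond, leaving the start strained but also bonded. Leaving the chair, the reasoning ran, would splay the axial groups apart and relieve that contact, while a longer hydrogen bond might survive a suitable twist. The lactam on C9 was thought to reach a roughly pseudo-equatorial site, at some cost in gauche contact with the acetamido group. Starting from the parent ring, the forecaster took energy off the end point for the relief and kept a penalty for the weakened hydrogen bond. The barrier was judged to fall by less, because the flattened transition state only partly relieved the contact and eclipsing around C1-C9 added cost. The forecast settled on a reduced barrier and a modest positive end energy.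

Now I turn to the calculation. The potential was fitted to ωB97M-V with def2-TZVPD. I want the saddle first. How tall is it? Numbers mean gas-phase electronic energy, measured from the starting minimum, unless said otherwise. The path crosses a saddle point 10.4 kcal/mol above the start in electronic energy, and the same step carries a barrier of 10.6 kcal/mol in free energy at 298 K, Grimme's treatment of low modes. The path was followed from a single initial conformer. I hold the forecast against the electronic figure. For the barrier in electronic energy the forecast came to 8.5 kcal/mol, 1.9 kcal/mol too low. The twist-boat faces 5.4 kcal/mol in electronic energy for the reverse step. I read the ring by its pucker next. The ring's puckering amplitude reads 0.56 Å in the transition state, against 0.58 Å in the chair and 0.75 Å in the twist-boat. Now I take the end point. The end lies 5.0 kcal/mol above the start in electronic energy. In free energy at 298 K the end lies at 4.9 kcal/mol against the start. I hold the forecast against this one too. For the end minus the start in electronic energy the guess stood at 3.0 kcal/mol, 2.0 kcal/mol too low. I stop at this twist-boat. The step ends before the other chair, which was not calculated.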